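`c12c([CH:5]=[O:3])c(nc(C)c2C[C@H](CC1)c1ccncc1)O.c1cccc(c1)N1N=C2CCCN2[C:2]1.CO`

B: What does this step demand of C5, the carbon of the substrate's aldehyde group?

A: Begin with the drawing: `c12c([CH:5]=[O:3])c(nc(C)c2C[C@H](CC1)c1ccncc1)O.c1cccc(c1)N1N=C2CCCN2[C:2]1.CO>>c1nccc([C@H]2CCc3c([C@H:5]([c:2]4n5c(CCC5)n[n+]4-c4ccccc4)[O-:3])c(nc(C)c3C2)O)c1.CO`

A: As drawn, the step is an addition of an N-heterocyclic carbene to an aldehyde, with methanol beside the oxygen.

B: Read the atoms for me.

A: C5 carries O3, a hydrogen and a carbon of the pyridine ring, and the neighbouring ring carbon bears a hydroxyl group. C2 stands in a five-membered ring between two nitrogens, and one of those nitrogens bears the phenyl group.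

B: Which bonds change?

A: C5-C2 forms. C5-O3 becomes single, and in the product O3 carries a negative formal charge and the phenyl-bearing nitrogen a positive one. The methanol appears unchanged on both sides.

B: Then the open questions. How long is C5-C2 in the transition state, and what are the bond orders there? How high is the barrier, and where does the product side lie in energy?

A: The calculation places C5-C2 at 2.07 Å at the saddle, against C5-C2 at 1.52 Å in the path's last minimum.

B: And the bond orders?

A: A word on those: GFN2-xTB gave the bond orders, of Wiberg's kind. The computed saddle point shows a C5-C2 bond order of 0.39 at the transition state and a C5-O3 bond order of 1.49.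

B: How high is the climb?

A: The terms come first: counting starts at the starting minimum, in gas-phase electronic energy; at the start of the path the molecules lie together as one complex. Both energies and geometries stem from OrbMol v2, which is a neural network potential. The potential was fitted to ωB97M-V/def2-TZVPD. Each electronic energy carries a correction from a small network taught on similar steps at the potential's target DFT level. In the calculation this step has a barrier of 7.1 kcal/mol. A single arrangement and conformer of the partners was followed, and a lower one is not ruled out.

B: And the two sides against each other?

A: Computed, the step has a reaction energy of -8.4 kcal/mol between the path's two minima, the products staying together as one complex. The drawing leaves out a hydrogen bond from a hydroxyl hydrogen to O3, present at all three points. A hydrogen bond that is not drawn joins a hydroxyl hydrogen of the methanol to O3 at all three points.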